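`O=C1CC/[N+:7](=[CH:1]\c2ccc(F)cc2)[N-:5]1.C[CH:8]=[O:3]`

Both reactions start from the same kind of partners: acetaldehyde, `CC=O`, and a five-membered ring with a ring carbonyl, a negative nitrogen N5 beside that carbonyl, and a positive nitrogen N7 double-bonded to an outside carbon, C1. Both join up the same way, written out for the 4-fluorophenyl case: `O=C1CC/[N+:7](=[CH:1]\c2ccc(F)cc2)[N-:5]1.C[CH:8]=[O:3]>>C[C@H:8]1[N:5]2C(=O)CC[N:7]2[C@H:1](c2ccc(F)cc2)[O:3]1`. The acetaldehyde oxygen O3 goes onto C1, and N5 goes onto the acetaldehyde carbon C8. Two bonds form, C1-O3 and N5-C8, and a new ring closes across the two partners. C1-N7 drops to a single bond, and O3-C8 drops to a single bond.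

One thing differs: the group on C1. In one reaction it is 4-fluorophenyl, `O=C1CC/[N+](=C\c2ccc(F)cc2)[N-]1`; in the other it is isopropyl, `CC(C)/C=[N+]1\CCC(=O)[N-]1`. That group sits directly on an atom that gains a bond. What does the swap do to the barrier? And what does it do at the transition state?

Start with the barrier. What follows is electronic energy at ωB97M-V/def2-TZVP on geometries from B3LYP-D3(BJ)/def2-SVP in the gas phase, with each barrier counted from the separated molecules, wherever nothing else is named. Here going from the isopropyl member to the 4-fluorophenyl member raises the barrier in electronic energy above the separated molecules at ωB97M-V/def2-TZVP//B3LYP-D3(BJ)/def2-SVP in the gas phase by 1.3 kcal/mol, from -1.6 kcal/mol to -0.3 kcal/mol.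

Now the transition states. By bond order is meant the Wiberg bond order in the IAO basis, by charge the IAO charge, at B3LYP-D3(BJ)/def2-SVP. The changed group stands on C1. The bond to ask about is C1-O3, and the atom to watch is C1 itself. What charge does that carbon carry as O3 comes in? The 4-fluorophenyl member shows C1 with a charge of 0.09 e at the transition state of the 4-fluorophenyl member, and the isopropyl member shows C1 with a charge of 0.11 e at the transition state of the isopropyl member.

Then comes N5-C8, the new bond between two atoms that carry no changed group. How evenly do the two new bonds change? The 4-fluorophenyl member has a synchronicity of 0.76 at the transition state of the 4-fluorophenyl member, and the isopropyl member has a synchronicity of 0.81 at the transition state of the isopropyl member. Where along the path does each transition state sit? In the calculation, the transition state is central in both members. And the remaining reacting atoms? The two members are about the same in the mean share of their change in bond order that the two forming bonds have made, the charge on N5, the charge on O3 and the charge on C8, all at the transition state.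

Where does the step end? The reaction energy in electronic energy between the separate, relaxed molecules of the two sides at ωB97M-V/def2-TZVP//B3LYP-D3(BJ)/def2-SVP in the gas phase for the isopropyl member, -30.5 kcal/mol, and that for the 4-fluorophenyl member, -30.5 kcal/mol, are about the same.

A final look goes back to the barriers: the barrier in electronic energy above the separated molecules at B3LYP-D3(BJ)/def2-SVP in the gas phase for the isopropyl member, -3.1 kcal/mol, is lower than that for the 4-fluorophenyl member, 0.7 kcal/mol.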